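At the reactant end of the path stands one molecule, `C=[C:4]([OH:9])[N:5](N)[C:7](C)=O`. C4 carries a terminal methylene group, the hydroxyl oxygen O9 and the nitrogen N5. N5 in turn bears an amino group and the acetyl carbon C7, which has its own methyl group and carbonyl oxygen. The products are `C[C:7](=O)[OH:9]` and `C=[C:4]=[N:5]N`.

Which bonds have to change to get from one side to the other? Reading the drawn structures, the hydroxyl group leaves C4 and ends up on the acetyl carbon. C7-O9 forms. N5-C7 breaks, and C4-O9 breaks as well. N5-C4 rises to a double bond, so that C4 ends with two double bonds, one to the methylene carbon and one to the nitrogen. The four reacting atoms C4, N5, C7 and O9 form a ring of four atoms at the transition state.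

That leaves several things open. Does the path run through one stage or through several? Where on it does the transition state lie? How do the new bond and the breaking N5-C7 stand against each other there? How high is the climb?

Two conventions are needed on the way: bond orders are Wiberg bond orders in the IAO basis, and the level is B3LYP-D3(BJ)/def2-SVP in the gas phase and the energies are given in electronic energy, unless something else is named; a barrier is counted from the minimum at the reactant end of the path.

On the number of stages, the calculation finds that the path has a single stage.

What do the three bonds around O9 and C7 look like on the way up? The thing to look at is the oxygen, held by C4 and reaching for C7, and the link from the acetyl carbon to nitrogen. In the computed path, 49% into the stretch of the path in which the bonds change, the electronic energy at B3LYP-D3(BJ)/def2-SVP in the gas phase stands at 55.5 kcal/mol above the minimum at the reactant end of the path; C7-O9 is 1.80 Å long (bond order 0.34), N5-C7 is 1.61 Å long (0.75), C4-O9 is 1.66 Å long (0.74).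

Where does the top come? In the calculation, the transition state comes at 65% of the stretch of the path in which the bonds change, and judged by how far the bond changes have come, the transition state is central.

How do the forming bond and the breaking bond at the acetyl carbon compare at that top? The bond orders say that at the transition state, C7-O9 and N5-C7 are about equally far along.

How high is the top? The path's own level yields a barrier of 71.1 kcal/mol in electronic energy above the minimum at the reactant end of the path at B3LYP-D3(BJ)/def2-SVP in the gas phase. A single-point energy on the same geometries gives a barrier of 70.3 kcal/mol in electronic energy above the minimum at the reactant end of the path at ωB97M-V/def2-TZVP//B3LYP-D3(BJ)/def2-SVP in the gas phase.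

What remains of the four-membered ring once the top is passed? The places to look at are again the oxygen between its two carbons and the distance from C7 to the nitrogen. On the product side, 75% into the stretch of the path in which the bonds change, the electronic energy at B3LYP-D3(BJ)/def2-SVP in the gas phase stands at 65.7 kcal/mol above the minimum at the reactant end of the path; C7-O9 is 1.52 Å long (bond order 0.78), N5-C7 is 1.86 Å long (0.37), C4-O9 is 2.10 Å long (0.14).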